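`C[O:7][CH2:3][N:9]=[C:5]=N`

C3, a methylene carbon, stands between a methoxy group and a carbodiimide: `C[O:7][CH2:3][N:9]=[C:5]=N>>[H]/N=[C:5](/[N:9]=[CH2:3])[O:7]C`. This step is classed by the bonds that change in it: a carbon-oxygen bond forms, a carbon-oxygen bond breaks, a carbon-nitrogen single bond becomes a double bond and a carbon-nitrogen double bond becomes a single bond; the other members are steps that start from one molecule, taken from a public data set and computed anew, that share this pattern. Of a structure only the changing bonds, and which of them have an atom in common, decide on membership; 9 non-hydrogen atoms is the largest member's size.

Which atoms of these groups take part? O7 is the oxygen of the methoxy group and bears its methyl group. N9 is the carbodiimide nitrogen bonded to C3. C5 is the central carbon of the carbodiimide, double-bonded to N9 and to the terminal nitrogen, which carries a hydrogen.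

Which bonds must change? In the reactant O7 is bonded to C3 and has no bond to C5. C3-O7 breaks and O7-C5 forms, so the methoxy group is on C5 in the product. N9-C5 drops to a single bond, and C3-N9 rises to a double bond.

What do the reacting atoms make at the saddle point? O7, C3, N9 and C5 form a ring of four atoms there.

What is new in the product? C3 is now the methylene end of an imine, and C5 now bears O7, N9 and the terminal nitrogen as an imino group.

In this class one molecule passes through the saddle point; level, geometries and harmonic frequencies: B3LYP-D3(BJ)/def2-SVP, gas phase; both barriers count from the minimum at the reactant end of the path. The zero-point energy is the vibrational energy left at absolute zero; the saddle point's share less the starting point's is added to the electronic barrier. This step has an electronic barrier of 53.5 kcal/mol; with zero-point energy it stands at 51.4 kcal/mol: a correction of -2.1 kcal/mol. In the 66 steps counted for this class the median correction is -2.2 kcal/mol, four in five from -2.8 kcal/mol to -1.3 kcal/mol; this step's correction lies inside that range. With 2.2 kcal/mol taken off, the electronic barrier met the barrier with zero-point energy within 0.9 kcal/mol in at least four of five counted steps; the same serves for a further step of the class. Applied here the rule yields 51.3 kcal/mol, the calculation 51.4 kcal/mol; that leaves 0.1 kcal/mol, which is inside the margin.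

How often such an estimate holds was counted on some computed cases of the class; for further cases it may hold less often.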